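In the reaction `C[Si](C)(C)CC[CH2:4][C:3](=O)[CH:2]=[N+:9]=[N-:8]>>C[Si](C)(C)CC[CH2:4][CH:2]=[C:3]=O.[N:9]#[N:8]`, the reacting atoms lie at one end of an open chain, and the groups on them can be read straight from the drawing. C2 bears one hydrogen, the diazo group through N9, and the carbonyl carbon C3. C3 bears the oxygen, C2 and the methylene carbon C4. C4 carries two hydrogens and the rest of the chain: two further methylene groups, and then a silicon atom with three methyl groups. The reactant `C[Si](C)(C)CCCC(=O)C=[N+]=[N-]` is a diazoketone with a hydrogen on the diazo carbon and, on the carbonyl carbon, a chain ending in a trimethylsilyl group. No ring stands anywhere in it.

The step drawn here, read from left to right, is a Wolff rearrangement.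

Between the two sides of the arrow, one bond forms and two break. C4-C2 forms, which places the chain on the diazo carbon. C4-C3 breaks, which takes the chain off the carbonyl carbon. C2-N9 breaks, and the two nitrogens leave as dinitrogen, `[N:9]#[N:8]`. N9-N8 is drawn as a double bond in the reactant and as a triple bond in that product. C3-C2 rises to a double bond. C3 keeps its oxygen, and the carbon-oxygen bond is drawn double on both sides. The other product, `C[Si](C)(C)CC[CH2:4][CH:2]=[C:3]=O`, is a ketene: C3 stands between C2 and the oxygen with a double bond to each, and C2 bears its original hydrogen and C4. The reactant carries a formal positive charge on N9 and a formal negative charge on N8; both products are drawn without charges. The silicon atom, its three methyl groups and the two methylene groups between silicon and C4 take part in no bond on this list, and they stay attached through C4 on both sides of the arrow. The drawn structures name the bonds that change; they leave open how far each one has come at any point on the path between them.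

Energies are electronic, at B3LYP-D3(BJ)/def2-SVP in the gas phase, counted from the minimum at the reactant end of the path; how far a bond has come means the share made of its change in Wiberg bond order between the path's two ends. 43.6 kcal/mol is the barrier, -22.9 kcal/mol the reaction energy. The saddle point in numbers: C4-C2 2.23 Å (bond order 0.17), C4-C3 1.59 Å (bond order 0.80) and C2-N9 2.16 Å (bond order 0.23). There the three forming and breaking bonds have come 39% of their way on the mean; in its class, 90 steps computed alike, the median is 40% and eight of ten lie between 39% and 41%: this step lies at the lower edge of that span, within a point of its end. These steps split at their median reaction energy, -23.2 kcal/mol: the more downhill half has its saddle points at a median of 40%, the other half at 40%: within a point of each other: in this class the two halves do not part; this step is of the less downhill half. Its class beside two others computed alike, in the order of their median reaction energies; each gives that median and the median of how far the bonds have come at the saddle points: 145 steps of the kind a 1,3-dipolar cycloaddition of an azide to an alkyne: -66.6 kcal/mol, 22%; this step's own class, 90 steps: -23.2 kcal/mol, 40%; 71 steps of the kind a 1,3-dipolar cycloaddition of nitrous oxide to an alkene: +0.9 kcal/mol, 42%. Within one point of the median of this step's class: there lie eight of ten or more of its steps, and so much a next step of the class has to allow for. On the same geometries the more reliable ωB97M-V/def2-TZVP gives this step a barrier of 33.6 kcal/mol and a reaction energy of -33.3 kcal/mol. At ωB97M-V/def2-TZVP the median reaction energy for this step's class would be about -33 kcal/mol in place of -23.2 kcal/mol. At ωB97M-V/def2-TZVP the median reaction energy for the 1,3-dipolar cycloaddition of nitrous oxide to an alkene would be about -5 kcal/mol in place of +0.9 kcal/mol, so over half of the steps counted for it are downhill, not uphill.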